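In `CCC[C:6](=[CH2:3])[CH2:5][S@@:8](C)=[O:9]>>CCC[C:6]([CH2:3][O:9][S:8]C)=[CH2:5]`, C3-O9 forms. C5-S8 breaks in the same step. The reactant is a sulfoxide: S8 carries O9, a methyl group and the methylene carbon C5 of an allyl unit, and O9 is drawn doubly bonded to S8. Within the allyl unit, C5 is joined to C6, and C6 is doubly bonded to the unsubstituted methylene end C3. C6, the middle carbon, also bears a straight propyl chain. In the same step, C3-C6 drops to a single bond, C6-C5 rises to a double bond, and S8-O9 drops to a single bond. At the transition state the reacting atoms C3, C6, C5, S8 and O9 form a ring of five atoms. The product is an allylic sulfenate ester, in which C3 now bears O9, C5 is the methylene end of the new double bond, and S8 is bonded to O9 and the methyl carbon alone.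

Of this reaction's class 32 reactions are computed by us and summarised on a card (the numbers of one class's reactions, counted together); each is, as drawn, a [2,3]-sigmatropic rearrangement of an allylic sulfoxide or selenoxide (the Mislow-Evans type); without exception they start from allyl methyl sulfoxide, an allyl methyl sulfoxide with a group on the middle carbon, an (E) group on the far end carbon or two methyl groups on the far end carbon of the allyl part, or a sulfoxide with an unsubstituted allyl group and a carbon group other than methyl on sulfur; their size: 6 to 11 non-hydrogen atoms in all. The setting: electronic energy, ωB97M-V/def2-TZVP//B3LYP-D3(BJ)/def2-SVP, the gas phase; a barrier is measured from the minimum at the reactant end of the path. Eight of ten barriers of the card lie between 23.8 kcal/mol and 28.6 kcal/mol; the median is 25.6 kcal/mol. For a member left out, the estimate by the others' median lies 1.6 kcal/mol from its calculated barrier on the mean; it comes within two kcal/mol for 75% of the members. Without this reaction in the count the card's median, its estimate, is 25.6 kcal/mol. This reaction's calculated barrier is 27.5 kcal/mol. That lies inside the span of the card's middle eight tenths. The estimate is 1.9 kcal/mol too low; this miss is about as large as the card's mean error, 1.6 kcal/mol. At the saddle point, C3-O9 measures 2.02 Å to 2.12 Å in eight of ten of the card's reactions, 2.07 Å by the card's estimate and 2.11 Å in the calculation; C5-S8 measures 2.42 Å to 2.54 Å in eight of ten of the card's reactions, 2.48 Å by the card's estimate and 2.50 Å in the calculation.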